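Groups at the reacting atoms, straight off the drawing of `C[c:1]1[n:7][n:3][cH:9][n:11][n:2]1.FC(F)(F)[CH:5]=[CH2:6]>>C[C@@:1]12[N:7]=[N:3][C@@H:9]([N:11]=[N:2]1)[CH2:6][C@@H:5]2C(F)(F)F`: a methyl group on C1, one hydrogen on C9, a trifluoromethyl group on C5, and two hydrogens on C6. As drawn, from left to right, this step is a Diels-Alder reaction of an azine with an alkene.

The azine, `C[c:1]1[n:7][n:3][cH:9][n:11][n:2]1`, is a six-membered ring of four nitrogens and two carbons. Its two carbons are C1 and C9, and two nitrogens separate them on either way round the ring: N7 and N3 on one side, N2 and N11 on the other. Each ring carbon carries one substituent, and the nitrogens carry none. The alkene, `[CH2:6]=[CH:5]C(F)(F)F`, has three carbons. C5 and C6 share the double bond, and the third carbon, bonded to C5, holds the three fluorines. The two alkene ends differ as drawn: C5 bears one hydrogen and the trifluoromethyl group, while C6 is a methylene end.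

Two bonds form, C1-C5 and C9-C6, each between a ring carbon of the azine and an alkene carbon. The ring carbon with the methyl group joins the alkene carbon with the trifluoromethyl group, and the ring carbon with the hydrogen joins the methylene end. C5-C6 drops to a single bond. In the azine ring, C1-N2, C1-N7, N11-C9 and N3-C9 each drop to a single bond, while N2-N11 and N7-N3 each rise to a double bond. No atom leaves: the product, `C[C@:1]12[N:7]=[N:3][C@H:9]([CH2:6][C@@H:5]1C(F)(F)F)[N:11]=[N:2]2`, holds every atom of both molecules. New in it is a bicyclic skeleton with C1 and C9 as bridgeheads, joined by three bridges: two of two nitrogens each and one of two carbons. C1 now bears the methyl group, two nitrogens and C5; C9 bears its hydrogen, two nitrogens and C6.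

In this class two molecules meet at the saddle point; level, geometries and harmonic frequencies: B3LYP-D3(BJ)/def2-SVP, gas phase; both barriers count from the separated molecules. Added here is the change in zero-point energy, the energy that a molecule's vibrations keep even at absolute zero. The barrier goes from 12.3 kcal/mol in electronic energy to 14.2 kcal/mol with zero-point energy: by +1.9 kcal/mol. Four in five of 223 counted reactions of the class show a correction from +1.5 kcal/mol to +2.1 kcal/mol, median +1.8 kcal/mol. For a further reaction of the class: its electronic barrier plus 1.8 kcal/mol, margin 0.3 kcal/mol: enough in at least four of five counted reactions. This reaction's own sum, 14.1 kcal/mol, misses the computed 14.2 kcal/mol by 0.1 kcal/mol: inside the margin.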